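`[CH2:5]=[N+:2]=[N-:7].C1COC([C:1]#[N:8])O1`

The ring in which the bonds change has five reacting atoms, C5, N2, N7, N8 and C1, and the reaction as drawn is `[CH2:5]=[N+:2]=[N-:7].C1COC([C:1]#[N:8])O1>>C1COC([C:1]2=[N:8][N:7]=[N:2][CH2:5]2)O1`. Read from left to right, the two ends of `[CH2:5]=[N+:2]=[N-:7]`, C5 and N7, reach across to the cyano group of `[N:8]#[C:1]C1OCCO1`. C5-C1 is a new bond, and N7-N8 is the other new bond. C5-N2 drops to a single bond. In the drawing, the triple bond C1-N8 ends as a double bond. That much can be read off the structures; everything further has to be established.

Now one group is changed. In the hydrogen member C5 carries two hydrogens. In the methyl member, built on `C[CH:5]=[N+:2]=[N-:7]`, a methyl group replaces one of them, and the cyano compound stays as it was. C5 is a reacting atom, and the new group sits directly on it.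

A sceptic wants answers, in turn, to a few questions. What happens to the barrier? What happens at C5-C1, the bond at the changed atom? What happens at the other end of the ring, at N7-N8? And where does each step end?

A barrier needs a stated scale, and here energies are given in electronic energy at ωB97M-V/def2-TZVP//B3LYP-D3(BJ)/def2-SVP in the gas phase, unless something else is named, and a barrier is counted from the separated molecules. For the group on C5, going from the hydrogen member to the methyl member lowers the barrier in electronic energy above the separated molecules at ωB97M-V/def2-TZVP//B3LYP-D3(BJ)/def2-SVP in the gas phase by 2.1 kcal/mol, from 16.6 kcal/mol to 14.5 kcal/mol.

A barrier alone leaves the geometry open. Where on the path do the saddle points stand, and how far has each bond come? For the language of bond change, bond orders are Wiberg bond orders in the IAO basis, at B3LYP-D3(BJ)/def2-SVP. In the calculation, the transition state is early in both members.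

Next comes the bond at the changed atom. The optimised structures have C5-C1 measuring 1.98 Å at the transition state of the hydrogen member and C5-C1 measuring 2.01 Å at the transition state of the methyl member.

What of N7-N8, of the progress of the two forming bonds, and of how evenly they change? The two members are about the same in the N7-N8 distance, the mean share of their change in bond order that the two forming bonds have made and the synchronicity, all at the transition state.

The end of the step still has to be checked. It closes the rings of `C1COC(C2=NN=NC2)O1` and `C[C@@H]1N=NN=C1C1OCCO1`. How do the two reaction energies compare? The reaction energy in electronic energy between the separate, relaxed molecules of the two sides at ωB97M-V/def2-TZVP//B3LYP-D3(BJ)/def2-SVP in the gas phase for the hydrogen member, -17.7 kcal/mol, is higher than that for the methyl member, -20.2 kcal/mol.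

One check remains: the two barriers at the level used for the geometries. The barrier in electronic energy above the separated molecules at B3LYP-D3(BJ)/def2-SVP in the gas phase for the hydrogen member, 12.7 kcal/mol, is higher than that for the methyl member, 10.7 kcal/mol.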